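`COC[C:2](=[C:5]=[O:3])[C:8](C)=[O:4].C[C:7]#[CH:1]>>COC[c:2]1[c:5](=[O:3])[cH:1][c:7](C)[o:4][c:8]1C`

`C[C:8](=[O:4])[C:2](c1ccccn1)=[C:5]=[O:3].C[C:7]#[CH:1]>>C[c:8]1[o:4][c:7](C)[cH:1][c:5](=[O:3])[c:2]1-c1ccccn1`

The two reactions drawn here belong to one class: read from left to right, each is a [4+2] cycloaddition of an alpha-oxoketene with an alkyne to a 4H-pyran-4-one.

What stays the same in the methoxymethyl member and the 2-pyridyl member is the alkyne, propyne, and the acetyl ketene frame that meets it. In each alpha-oxoketene, C2 carries the ketene unit, with C5 doubly bonded to C2 and to O3, and it also carries the acetyl carbon C8, whose carbonyl oxygen is O4. In propyne, C7 bears the methyl group and C1 bears the terminal hydrogen. Two bonds form in both members: O4-C7 and C5-C1. No bond is drawn as breaking. The drawn structures instead redistribute the multiple bonds: C2-C5 drops to a single bond, O4-C8 drops to a single bond, C8-C2 rises to a double bond, and the triple bond C7-C1 becomes a double bond. The one group that is changed stands on C2. In the methoxymethyl member it is a methylene carrying a methoxy oxygen; in the 2-pyridyl member it is a pyridine ring joined through the carbon next to its nitrogen. C2 forms no new bond itself, and it is directly bonded to C5, an atom of the new C5-C1 bond. Each product is a six-membered ring containing O4, with the ketone carbon C5 bearing O3, methyl groups on C7 and C8, and the varied group on C2.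

The numbers compared are electronic energies in the gas phase; which barrier is the lower is said only for gaps over 1.0 kcal/mol; either member's barrier starts from the separated molecules; both levels use one set of geometries, optimised at B3LYP-D3(BJ)/def2-SVP.

For the methoxymethyl member the barrier at B3LYP-D3(BJ)/def2-SVP is 13.4 kcal/mol, for the 2-pyridyl member it is 17.3 kcal/mol: the two lie 3.9 kcal/mol apart, and the methoxymethyl member has the lower barrier.

The barriers at ωB97M-V/def2-TZVP are 20.3 kcal/mol for the methoxymethyl member and 23.3 kcal/mol for the 2-pyridyl member; between the two lies a gap of 3.0 kcal/mol, the methoxymethyl member being the lower.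

With the change of level the methoxymethyl member's barrier moves by +6.9 kcal/mol and the 2-pyridyl member's by +6.0 kcal/mol; taken as the 2-pyridyl member's barrier less the methoxymethyl member's, the gap is +3.9 kcal/mol at B3LYP-D3(BJ)/def2-SVP and +3.0 kcal/mol at ωB97M-V/def2-TZVP, a move of 0.9 kcal/mol.

Over 299 counted pairs, made of 216 reactions of this class, by size, the median move is 7.6 kcal/mol for a barrier and 0.5 kcal/mol for a gap, and eight gaps of ten move by 0.9 kcal/mol or less; 196 of the pairs have a gap that is called at B3LYP-D3(BJ)/def2-SVP: at ωB97M-V/def2-TZVP the order is kept in 168 of these, turned round in none and too close to call in 28; this pair is among those counted.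

Where a further pair of the class comes in, the gap at B3LYP-D3(BJ)/def2-SVP carries over to ωB97M-V/def2-TZVP as it is, within 0.9 kcal/mol in eight cases of ten; a single barrier is another matter: its median move, 7.6 kcal/mol, is at least twice the gap's, 0.5 kcal/mol; what is counted is what the change of level does to a pair's gap, not the error of either level.

For this pair the gap's move is 0.9 kcal/mol: within the 0.9 kcal/mol that covers eight cases of ten; the order of the two holds, with the methoxymethyl member the lower at B3LYP-D3(BJ)/def2-SVP as at ωB97M-V/def2-TZVP.

How often such an estimate holds was counted on some computed cases of the class; for further cases it may hold less often.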